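Let us put the step on the board: `C/[N+:1]([O-:5])=[CH:3]/c1cccs1.C[C:9]1=[CH:7]C1>>C[N:1]1[O:5][C@:9]2(C)C[C@@H:7]2[C@H:3]1c1cccs1`. We start at the left partner. C3 carries a thiophene ring and one hydrogen, and its neighbour N1 carries a methyl group and O5, with the formal negative charge on O5 and the formal positive charge on N1. On the other partner, C9 carries a methyl group and C7 carries one hydrogen, and a methylene carbon links the two of them. That partner is a three-membered ring. Reading across the arrow, two bonds form, C3-C7 and O5-C9; C3-N1 drops to a single bond, and C7-C9 drops to a single bond as well.

As drawn, from left to right, this step is a 1,3-dipolar cycloaddition of a nitrone to an alkene. The ring that holds the reacting double bond sits under the dipole's middle atom, and the group on that ring's reacting carbon points away from that atom.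

Now, what do we mean by "the barrier" of this step? How high is it, and what becomes of the number for one saddle point when we change the kind of energy, the level of theory and the medium?

We fix our convention: the level is ωB97M-V/def2-TZVP//B3LYP-D3(BJ)/def2-SVP in the gas phase, the energies are given in electronic energy and a barrier is counted from the complex of the two partners, unless something else is named. From there the calculation finds a 17.0 kcal/mol barrier above the complex of the two partners, in electronic energy at ωB97M-V/def2-TZVP//B3LYP-D3(BJ)/def2-SVP in the gas phase.

Let us go kind by kind. Zero-point energy comes in next, giving a 17.1 kcal/mol barrier above the complex of the two partners, in electronic energy with zero-point energy at ωB97M-V/def2-TZVP//B3LYP-D3(BJ)/def2-SVP in the gas phase. Enthalpy brings a 16.1 kcal/mol barrier above the complex of the two partners, in enthalpy at ωB97M-V/def2-TZVP//B3LYP-D3(BJ)/def2-SVP in the gas phase. The harmonic free energy gives a 19.6 kcal/mol barrier above the complex of the two partners, in free energy (harmonic, 1 atm) at ωB97M-V/def2-TZVP//B3LYP-D3(BJ)/def2-SVP in the gas phase. Changing the standard state, we arrive at a 19.6 kcal/mol barrier above the complex of the two partners, in free energy (harmonic, 1 M) at ωB97M-V/def2-TZVP//B3LYP-D3(BJ)/def2-SVP in the gas phase.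

The treatment of low modes after Grimme places the entropy of each vibration between that of a harmonic oscillator and that of a free rotor, closer to the rotor the softer the vibration, while zero-point energy and enthalpy stay harmonic. Treated in this way, the low modes give an 18.5 kcal/mol barrier above the complex of the two partners, in free energy (low modes after Grimme, 1 atm) at ωB97M-V/def2-TZVP//B3LYP-D3(BJ)/def2-SVP in the gas phase. The change of standard state then gives an 18.5 kcal/mol barrier above the complex of the two partners, in free energy (low modes after Grimme, 1 M) at ωB97M-V/def2-TZVP//B3LYP-D3(BJ)/def2-SVP in the gas phase.

Next we hold the structures and vary the method. Level after level on the same structures (the saddle point and the minima on both sides, from B3LYP-D3(BJ)/def2-SVP), the barrier in electronic energy above the complex of the two partners in the gas phase reads 15.3 kcal/mol at B3LYP-D3(BJ)/def2-SVP, 17.6 kcal/mol at B3LYP/6-31G(d), 16.9 kcal/mol at M06-2X/6-311+G(d,p), 13.4 kcal/mol at PBE0-D3(BJ)/def2-SVP and 17.0 kcal/mol at ωB97M-V/def2-TZVP. Counted against the geometry's own level, going from B3LYP-D3(BJ)/def2-SVP to B3LYP/6-31G(d)//B3LYP-D3(BJ)/def2-SVP, in electronic energy in the gas phase, raises the barrier, counted from the complex of the two partners, by 2.3 kcal/mol. Likewise, going from B3LYP-D3(BJ)/def2-SVP to M06-2X/6-311+G(d,p)//B3LYP-D3(BJ)/def2-SVP, in electronic energy in the gas phase, raises the barrier, counted from the complex of the two partners, by 1.6 kcal/mol. In the third case, going from B3LYP-D3(BJ)/def2-SVP to PBE0-D3(BJ)/def2-SVP//B3LYP-D3(BJ)/def2-SVP, in electronic energy in the gas phase, lowers the barrier, counted from the complex of the two partners, by 1.9 kcal/mol.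

The medium comes last. Two solvents appear, each in two continuum models. Going from the gas phase to a conductor-like polarizable continuum model of acetonitrile at B3LYP-D3(BJ)/def2-SVP, in electronic energy, raises the barrier, counted from the complex of the two partners, by 1.9 kcal/mol. Going from the gas phase to the SMD (solvation model based on density) continuum model of acetonitrile at B3LYP-D3(BJ)/def2-SVP, in electronic energy, raises the barrier, counted from the complex of the two partners, by 1.9 kcal/mol. Going from the gas phase to a conductor-like polarizable continuum model of toluene at B3LYP-D3(BJ)/def2-SVP, in electronic energy, moves the barrier, counted from the complex of the two partners, by 1.0 kcal/mol: the two values count as about the same. Going from the gas phase to the SMD (solvation model based on density) continuum model of toluene at B3LYP-D3(BJ)/def2-SVP, in electronic energy, raises the barrier, counted from the complex of the two partners, by 1.2 kcal/mol.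

Where does the step lead? The path shows a reaction energy of -33.6 kcal/mol between the minima at the two ends of the path, in electronic energy at B3LYP-D3(BJ)/def2-SVP in the gas phase. The calculation closes on a reaction energy of -42.5 kcal/mol between the minima at the two ends of the path, in electronic energy at ωB97M-V/def2-TZVP//B3LYP-D3(BJ)/def2-SVP in the gas phase.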